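Let us put the step on the board and take our time with it: `CCOC(=O)[C:3]1=[C:5](C)[CH2:9][S:4](=O)(=O)[CH2:6]1>>CCOC(=O)[C:3]([C:5](C)=[CH2:9])=[CH2:6].O=[S:4]=O`. The forecaster reasoned straight away that the main cost of this step would be stretching two carbon-sulfur bonds at once. As drawn, from left to right, this step is a cheletropic loss of sulfur dioxide from a 3-sulfolene to a diene.

We read the ring off the drawing: five atoms, C3, C5, C9, S4 and C6, with C3 and C5 joined by the ring double bond. C3 carries the ester group and C5 carries a methyl group. C9 and C6 are the two methylene ends bound to S4, which also bears two oxygens. C9-S4 and C6-S4 break, C5-C3 drops to a single bond, and C9-C5 and C3-C6 each rise to a double bond.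

The forecaster expected the ester group on C3 to come into conjugation with the forming C3-C6 double bond. It reasoned that the methyl group on C5 should mildly stabilise the double bond forming there. Both should ease the barrier somewhat, but the forecaster thought the stretching of two bonds would still set its height.

Next, the geometry. Both carbon-sulfur bonds should stretch clearly past a normal single bond and stop short of full separation at the saddle point. The forecaster expected C6-S4 to be somewhat longer than C9-S4 there, since breaking C6-S4 should build the conjugation with the ester group. The ring should have lost much of its bonding to sulfur with the diene only partly formed, so the forecaster judged that the transition state would sit in the middle of the path.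

With that on the left of the board, we turn to the calculation. The saddle point it locates has a single imaginary frequency of 325i cm-1.

On the methyl side we have C9-S4 measuring 1.83 Å at the reactant end of the path, then C9-S4 measuring 2.31 Å at the transition state. The forecast of 2.35 Å for C9-S4 came out 0.04 Å too long, which counts as a hit. On the ester side we find C6-S4 measuring 1.83 Å at the reactant end of the path, then C6-S4 measuring 2.36 Å at the transition state. The forecast of 2.45 Å for C6-S4 came out 0.09 Å too long, which counts as a hit. Side by side, C9-S4 at the transition state, 2.31 Å, is shorter than C6-S4, 2.36 Å.

How far have the bonds come? Bond orders are Wiberg bond orders in the IAO basis and charges are IAO charges, at B3LYP-D3(BJ)/def2-SVP. The two bonds to sulfur stand at a C9-S4 bond order of 0.34 at the transition state and a C6-S4 bond order of 0.32. The carbon chain of the ring shows a C9-C5 bond order of 1.39, a C3-C6 bond order of 1.39 and a C5-C3 bond order of 1.36. Measured as progress, C9-S4 has covered 59% of the way to its product bond order, and C6-S4 has covered 58% of the way to its product bond order. The two breaking bonds have made 58% of their change in bond order on average. C9-S4 and C6-S4 are about equally far along at the transition state. On the place of this point along the path, the blind forecast that the transition state would be central holds: this is a central transition state.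

What does the motion across the saddle look like? C9-S4 makes up 51% of the stretching of the two breaking bonds in the imaginary mode, and C6-S4 makes up 49% of the stretching of the two breaking bonds in the imaginary mode. Along the path C9-S4 and C6-S4 change together, and along the path the bonds change in one stage.

We can also follow the atoms that part company. On sulfur we compare a charge of 1.93 e on S4 at the reactant end of the path with a charge of 1.51 e on S4 at the transition state. At one methylene end we set a charge of -0.45 e on C9 at the reactant end of the path beside a charge of -0.34 e on C9 at the transition state. At the other we set a charge of -0.44 e on C6 at the reactant end of the path beside a charge of -0.30 e on C6 at the transition state.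

That leaves the energies, the last column on our board. What follows is electronic energy at PBE0-D3(BJ)/def2-TZVP on geometries from B3LYP-D3(BJ)/def2-SVP in the gas phase wherever nothing else is named, with each barrier counted from the minimum at the reactant end of the path. Across the whole step we have a reaction energy in electronic energy between the minima at the two ends of the path at PBE0-D3(BJ)/def2-TZVP//B3LYP-D3(BJ)/def2-SVP in the gas phase that comes to 25.0 kcal/mol. The climb to the transition state comes out as a barrier of 35.9 kcal/mol in electronic energy above the minimum at the reactant end of the path at PBE0-D3(BJ)/def2-TZVP//B3LYP-D3(BJ)/def2-SVP in the gas phase. The blind forecast of 31.0 kcal/mol for the barrier in electronic energy above the minimum at the reactant end of the path at PBE0-D3(BJ)/def2-TZVP//B3LYP-D3(BJ)/def2-SVP in the gas phase came out 4.9 kcal/mol too low. For steps of this kind the more reliable ωB97M-V/def2-TZVP puts the reaction energy about 6 kcal/mol lower than PBE0-D3(BJ)/def2-TZVP does, which would make it about +19 kcal/mol for this step.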